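`C1CCN([C:3]2=[CH:9][CH:4]=[CH:1]C[CH2:6]2)C1`

H6-C6 breaks and H6-C1 forms. That is the core of it: one hydrogen leaves one ring carbon and lands on another. I write the step down with its labels to keep track: `C1CCN([C:3]2=[CH:9][CH:4]=[CH:1]C[CH2:6]2)C1>>C1CCN([C:3]2=[CH:6]C[CH2:1][CH:4]=[CH:9]2)C1`.

I walk the ring. C6 carries H6 and is bonded to C3. C3 bears the pyrrolidine nitrogen. C3 is double-bonded to C9, C9 is single-bonded to C4, and C4 is double-bonded to C1. So H6 travels from one end of a five-carbon chain to the other end.

Now the bookkeeping of the double bonds. C6-C3 rises to a double bond. C3-C9 drops to a single bond. C9-C4 rises to a double bond. C4-C1 drops to a single bond. The reactant `[CH:4]1=[CH:1]C[CH2:6][C:3](N2CCCC2)=[CH:9]1` becomes the product `[CH:4]1=[CH:9][C:3](N2CCCC2)=[CH:6]C[CH2:1]1`. Both are six-membered carbon rings with two double bonds, and the nitrogen stays on C3 throughout.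

The saddle point and the minima on both sides were optimised at B3LYP-D3(BJ)/def2-SVP. Every other level is a single point on those geometries.

My questions are these. How high is the barrier at the level of the geometries? What do the other levels give for it? By how much does each one differ from the first?

Before any energy, the convention: what follows is electronic energy at B3LYP-D3(BJ)/def2-SVP in the gas phase wherever nothing else is named, with each barrier counted from the reactant at its lowest located minimum.

The barriers go in one line, and on the geometries optimised at B3LYP-D3(BJ)/def2-SVP, the saddle point's and those of the minima on both sides, the barrier in electronic energy above the reactant at its lowest located minimum in the gas phase comes to 44.0 kcal/mol at B3LYP-D3(BJ)/def2-SVP, 44.6 kcal/mol at B3LYP/def2-SVP, 45.8 kcal/mol at M06-2X/def2-TZVP, 45.3 kcal/mol at ωB97M-V/def2-TZVP and 46.1 kcal/mol at ωB97X-D/def2-TZVP.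

Next the two sides of the step. At the level of the optimisation I find a reaction energy in electronic energy between the separate, relaxed molecules of the two sides at B3LYP-D3(BJ)/def2-SVP in the gas phase that comes to 3.7 kcal/mol. The next level on my list has a reaction energy in electronic energy between the separate, relaxed molecules of the two sides at B3LYP/def2-SVP//B3LYP-D3(BJ)/def2-SVP in the gas phase that comes to 3.6 kcal/mol. Then comes a reaction energy in electronic energy between the separate, relaxed molecules of the two sides at M06-2X/def2-TZVP//B3LYP-D3(BJ)/def2-SVP in the gas phase that comes to 3.3 kcal/mol. After it stands a reaction energy in electronic energy between the separate, relaxed molecules of the two sides at ωB97M-V/def2-TZVP//B3LYP-D3(BJ)/def2-SVP in the gas phase that comes to 2.9 kcal/mol. The list closes with a reaction energy in electronic energy between the separate, relaxed molecules of the two sides at ωB97X-D/def2-TZVP//B3LYP-D3(BJ)/def2-SVP in the gas phase that comes to 3.3 kcal/mol.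

Now the shifts, in the same order of levels. In electronic energy in the gas phase, the change from B3LYP-D3(BJ)/def2-SVP to B3LYP/def2-SVP//B3LYP-D3(BJ)/def2-SVP moves the barrier, counted from the reactant at its lowest located minimum, by 0.6 kcal/mol, which counts as about the same. In electronic energy in the gas phase, the change from B3LYP-D3(BJ)/def2-SVP to M06-2X/def2-TZVP//B3LYP-D3(BJ)/def2-SVP raises the barrier, counted from the reactant at its lowest located minimum, by 1.8 kcal/mol. In electronic energy in the gas phase, the change from B3LYP-D3(BJ)/def2-SVP to ωB97M-V/def2-TZVP//B3LYP-D3(BJ)/def2-SVP raises the barrier, counted from the reactant at its lowest located minimum, by 1.3 kcal/mol. In electronic energy in the gas phase, the change from B3LYP-D3(BJ)/def2-SVP to ωB97X-D/def2-TZVP//B3LYP-D3(BJ)/def2-SVP raises the barrier, counted from the reactant at its lowest located minimum, by 2.1 kcal/mol.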